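`Fc1cc(F)cc([C:2]#[N+:7][S-:1])c1.FC(F)(F)[C:6]#[CH:8]>>Fc1cc(F)cc(-[c:2]2[n:7][s:1][cH:8][c:6]2C(F)(F)F)c1`

`Fc1ccccc1[C:2]#[N+:7][S-:1].FC(F)(F)[C:6]#[CH:8]>>Fc1ccccc1-[c:2]1[n:7][s:1][cH:8][c:6]1C(F)(F)F`

Taken from left to right as drawn, the one reaction is a 1,3-dipolar cycloaddition of a nitrile sulfide to an alkyne and so is the other.

Same in both members: the alkyne on the left-hand side, with its trifluoromethyl group on C6 and its hydrogen on C8, and the chain C2, N7, S1 of the other molecule there, with C2 triple-bonded to N7, a formal plus on N7 and a formal minus on S1. Each left-hand side holds these two molecules. Each right-hand side holds one molecule, with a five-membered ring of C2, N7, S1, C8 and C6.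

New on the right-hand side, in both members: the bonds C2-C6 and S1-C8, which close that ring. No bond between the labelled atoms breaks. C2-N7 and C6-C8, triple bonds on the left-hand side, are ring bonds on the right-hand side, and the formal charges on N7 and S1 are gone.

The one change from member to member is the group on C2, a substituted phenyl ring bonded directly to C2, an atom whose bonds change, on both sides of the arrow. In the 3,5-difluorophenyl member that ring carries two fluorines, each separated by one ring carbon from the carbon bonded to C2. In the 2-fluorophenyl member it carries one fluorine, on the ring carbon next to the carbon bonded to C2. In both members the fluorines sit further off from C2, on either side of the arrow.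

The four numbers rest on the structures optimised in the gas phase; reaction energies are ranked with their signs, the more negative being the lower, and not ranked at 1.0 kcal/mol or less apart; right-hand side less left-hand side, taken between the separate, relaxed molecules of the two sides: that is either member's reaction energy; neither the kind of energy nor the level changes: each number is an electronic reaction energy at B3LYP-D3(BJ)/def2-SVP.

Taken in the gas phase, the reaction energy is -86.2 kcal/mol in the 3,5-difluorophenyl member's case and -84.1 kcal/mol in the 2-fluorophenyl member's: the 3,5-difluorophenyl member is lower in reaction energy by 2.1 kcal/mol.

The 3,5-difluorophenyl member's reaction energy in a conductor-like polarizable continuum model of toluene amounts to -84.7 kcal/mol, the 2-fluorophenyl member's to -82.8 kcal/mol: a difference of 1.9 kcal/mol, and the 3,5-difluorophenyl member lies lower.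

On paper, the 2-fluorophenyl member's reaction forwards and the 3,5-difluorophenyl member's backwards add up to an exchange, whose energy is the 2-fluorophenyl member's reaction energy less the 3,5-difluorophenyl member's.

The 3,5-difluorophenyl member's reaction energy shifts by +1.5 kcal/mol between the gas phase and the conductor-like model of toluene; the 2-fluorophenyl member's shifts by +1.3 kcal/mol; the difference reads +2.1 kcal/mol in the gas phase and +1.9 kcal/mol in the conductor-like model of toluene and so changes by 0.2 kcal/mol.

The count for this class covers 363 pairs built from 281 reactions: the median sizes are 1.8 kcal/mol for the shift of a reaction energy and 0.2 kcal/mol for the change of a difference; in eight pairs out of ten the change stays at 0.6 kcal/mol or less; ranking is possible in the gas phase for 186 pairs: in the conductor-like model of toluene the ranking comes out the same in 176, opposite in none, too close to call in 10; this pair was itself counted.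

If a further pair from the class is to be judged, carry the difference in the gas phase over unchanged; eight times out of ten the difference in the conductor-like model of toluene lies within 0.6 kcal/mol of that; of the 186 ranked pairs the ranking survives in 176; one reaction energy alone shifts by 1.8 kcal/mol in the median, at least double the 0.2 kcal/mol of a difference; agreement between the two settings is counted; the accuracy of the continuum model is a separate matter.

Carried over unchanged, this pair's difference would be off by 0.2 kcal/mol, within the 0.6 kcal/mol allowed; the 3,5-difluorophenyl member stays the lower member, in the gas phase and in the conductor-like model of toluene.

How often such an estimate holds was counted on some computed cases of the class; for further cases it may hold less often.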